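`Fc1c(F)c(F)c(-c2cccc[n:6]2)c(F)c1F.[CH2:2]1[O:5][O:7]1`

On the left of the arrow, a pentafluorophenyl group sits on a ring carbon next to the pyridine nitrogen N6, and the methylene carbon C2 is bonded to both oxygens, O5 and O7: `Fc1c(F)c(F)c(-c2cccc[n:6]2)c(F)c1F.[CH2:2]1[O:5][O:7]1>>Fc1c(F)c(F)c(-c2cccc[n+:6]2[O-:5])c(F)c1F.[CH2:2]=[O:7]`. As drawn, from left to right, this step is an oxidation of a pyridine at nitrogen to its N-oxide by a dioxirane.

The pyridine ring has six members, N6 and five carbons. Of the two carbons flanking N6, one carries the pentafluorophenyl group through a carbon-carbon single bond and the other carries a hydrogen. The attached ring also has six carbons: five bear fluorine, and the sixth is the point of attachment. N6 bears no hydrogen and is neutral as drawn. The partner is the parent dioxirane, a three-membered ring of C2, O5 and O7, in which C2 bears two hydrogens and O5-O7 is the oxygen-oxygen single bond. Two molecules stand on the product side. One is the N-oxide of the same pyridine, in which N6 carries a formal positive charge and O5, bonded to N6 alone, carries a formal negative charge. The other is formaldehyde, made up of C2, its two hydrogens and O7. The new bond is N6-O5. Two bonds of the three-membered ring are gone, O5-O7 and O5-C2, so O5 passes from the dioxirane to N6. O7-C2 rises to a double bond.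

The energies are electronic, in the gas phase; a reaction energy is the difference between the separate, relaxed molecules of the two sides; both levels are run on one set of geometries, from B3LYP-D3(BJ)/def2-SVP. For this step the calculation gives a reaction energy of -34.4 kcal/mol at B3LYP-D3(BJ)/def2-SVP and of -26.9 kcal/mol at ωB97M-V/def2-TZVP: the reaction energy shifts by +7.5 kcal/mol. Over 36 counted steps of this class, the shift has a median of +6.8 kcal/mol, eight of ten from +6.2 kcal/mol to +7.7 kcal/mol; among those counted, this step lies inside that span. For a further step of this class, its reaction energy at B3LYP-D3(BJ)/def2-SVP plus 6.8 kcal/mol stands for the one at ωB97M-V/def2-TZVP, usually to within 0.9 kcal/mol, that span's farthest reach from its median; such a margin covers the move from one level to the other and says nothing of the error left at the second. For this step the rule yields -34.4 kcal/mol plus 6.8 kcal/mol, that is -27.6 kcal/mol, against -26.9 kcal/mol at ωB97M-V/def2-TZVP, 0.7 kcal/mol away, inside the margin; the rule aside, 7.5 kcal/mol separates the value at B3LYP-D3(BJ)/def2-SVP from the value at ωB97M-V/def2-TZVP.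

How often such an estimate holds was counted on some computed cases of the class; for further cases it may hold less often.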